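`CC(C)(C)[N:7]=[N+:3]=[N-:5].FC(F)C[C:6]#[CH:2]>>CC(C)(C)[n:7]1[n:3][n:5][c:6](CC(F)F)[cH:2]1`

`C[N:7]=[N+:3]=[N-:5].FC(F)C[C:6]#[CH:2]>>C[n:7]1[n:3][n:5][c:6](CC(F)F)[cH:2]1`

The pair shown is made of two reactions of a single class: each time, from left to right as drawn, a 1,3-dipolar cycloaddition of an azide to an alkyne.

The tert-butyl member and the methyl member share the same alkyne on the left-hand side: a terminal triple bond C2-C6, with hydrogen on C2 and a difluoroethyl group on C6. Beside it stands an azide, the chain N7, N3, N5, drawn with two double bonds, a positive formal charge on N3 and a negative one on N5. The right-hand side of each reaction is one molecule, a five-membered ring of three nitrogen atoms and two carbon atoms, in the sequence N7, N3, N5, C6, C2, drawn without formal charges. Two bonds form, N7-C2 and N5-C6, and they close this ring. Gone are the triple bond between C2 and C6 and the two double bonds of the azide chain; the same three pairs of atoms stay linked as ring bonds. The one group that is changed stands on N7: a tert-butyl group in the tert-butyl member, a methyl group in the methyl member. On both sides it sits directly on N7, an atom whose bonds change, at the end of the chain on the left-hand side and on the ring, between N3 and C2, on the right-hand side.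

Only the level changes; the reaction energies stay electronic and in the gas phase; right-hand side less left-hand side, taken between the separate, relaxed molecules of the two sides: that is either member's reaction energy; the same structures, those optimised at B3LYP-D3(BJ)/def2-SVP, are used at both levels; a difference of 1.0 kcal/mol or less is too close to call; above that, the lower reaction energy is the more negative or less positive one.

The tert-butyl member has a reaction energy of -72.7 kcal/mol at M06-2X/def2-TZVP, the methyl member one of -74.0 kcal/mol; the methyl member's reaction energy is the lower of the two, by 1.3 kcal/mol.

At ωB97M-V/def2-TZVP the tert-butyl member shows a reaction energy of -76.2 kcal/mol, the methyl member one of -77.2 kcal/mol; the two differ by 1.0 kcal/mol: too close to call.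

The difference, the methyl member's reaction energy less the tert-butyl member's, is itself a reaction energy: that of a formal exchange, the methyl member's reaction run forwards and the tert-butyl member's run backwards.

The tert-butyl member's reaction energy shifts by -3.5 kcal/mol between M06-2X/def2-TZVP and ωB97M-V/def2-TZVP; the methyl member's shifts by -3.2 kcal/mol; the difference reads -1.3 kcal/mol at M06-2X/def2-TZVP and -1.0 kcal/mol at ωB97M-V/def2-TZVP and so changes by 0.3 kcal/mol.

For this class the count runs over 697 pairs, which draw on 504 reactions: this change of level shifts a reaction energy by 3.5 kcal/mol and the difference within a pair by 0.2 kcal/mol, median sizes; in eight pairs out of ten the difference changes by at most 0.4 kcal/mol; a lower member is named at M06-2X/def2-TZVP in 469 pairs; at ωB97M-V/def2-TZVP that member stays lower in 432, gives way in none, and the call is too close in 37; the pairs counted for the class include this pair.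

If a pair is a new one of this class, the difference at M06-2X/def2-TZVP is kept as the estimate at ωB97M-V/def2-TZVP, with 0.4 kcal/mol either way covering eight cases out of ten; the lower member stays the lower in 432 of 469 pairs that can be ranked; for a single reaction energy the median shift is 3.5 kcal/mol: at least twice a difference's 0.2 kcal/mol; the counts compare one setting with the other and give no verdict on either level.

For this pair the rule is off by 0.3 kcal/mol, a miss within the 0.4 kcal/mol that covers eight pairs in ten; the methyl member lies lower at M06-2X/def2-TZVP, while at ωB97M-V/def2-TZVP no lower member can be named.

How often such an estimate holds was counted on some computed cases of the class; for further cases it may hold less often.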